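`CCC1(CC)CC[C:5](=[O+:4][O-:7])CC1`

Let us take this one together, and start with what you can read off the drawing. What do you see on C5? It carries a chain of two oxygens. O4 is joined to C5 by a double bond and bears a formal positive charge, and O7 is the terminal oxygen with a formal negative charge. The other two neighbours of C5 are methylene groups of the ring. The ring on the left has six carbon atoms. Go round it from C5 and you meet, directly opposite, a quaternary carbon with two ethyl groups on it. Neither ethyl group is attached to C5 or to its ring neighbours.

Here is the step: `CCC1(CC)CC[C:5](=[O+:4][O-:7])CC1>>CCC1(CC)CC[C:5]2(CC1)[O:4][O:7]2`. The step drawn here, read from left to right, is a closure of a carbonyl oxide to a dioxirane.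

Now compare the two sides. One bond forms, C5-O7. C5-O4 drops to a single bond. The two oxygens stay bonded to each other, and the formal charges are gone on the right. The new structure holds a three-membered ring of one carbon and two oxygens, and that carbon is also a member of the six-membered ring.

You need two conventions now. First, unless something else is named, an energy here is an electronic energy at B3LYP-D3(BJ)/def2-SVP in the gas phase and a barrier is counted from the minimum at the reactant end of the path. Second, the bond orders are of Wiberg's kind, in the IAO basis. The path has a single stage.

Where does the transition state lie? The transition state lies at 2% of the stretch of the path in which the bonds change. How far has the bond change come at the transition state? Judged by how far the bond change has come at the transition state, 7% (under 40% early, over 60% late), the transition state is early; the per cent of the stretch says where it lies on the way, which is another measure.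

Turn to the new bond and keep your eye on C5-O7: the point at 2% of the stretch of the path in which the bonds change has an electronic energy at B3LYP-D3(BJ)/def2-SVP in the gas phase of 22.3 kcal/mol above the minimum at the reactant end of the path, with 2.02 Å for C5-O7 (bond order 0.34).

How high is the barrier? The climb comes out as a 22.3 kcal/mol barrier in electronic energy above the minimum at the reactant end of the path at B3LYP-D3(BJ)/def2-SVP in the gas phase. The second level of theory gives a 19.8 kcal/mol barrier in electronic energy above the minimum at the reactant end of the path at ωB97M-V/def2-TZVP//B3LYP-D3(BJ)/def2-SVP in the gas phase.

Where does C5-O7 reach the middle of its change? C5-O7 reaches half of its change at 40% of the stretch of the path in which the bonds change.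

Come back to C5-O7 once more, at a second point of the path: the point at 74% of the stretch of the path in which the bonds change has an electronic energy at B3LYP-D3(BJ)/def2-SVP in the gas phase of 0.3 kcal/mol above the minimum at the reactant end of the path, with 1.61 Å for C5-O7 (bond order 0.79).

From the point at 74% of that stretch the energy has 20.7 kcal/mol yet to fall to the minimum at the product end of the path. For the step as a whole, the calculation finds a -20.4 kcal/mol reaction energy in electronic energy between the minima at the two ends of the path at B3LYP-D3(BJ)/def2-SVP in the gas phase.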